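`C[n:6]1[n:9][n:8][c:1](-c2ccc(-c3ccccc3)o2)[n:7]1`

Look for C1-N8 and N6-N9 in the step as drawn, `C[n:6]1[n:9][n:8][c:1](-c2ccc(-c3ccccc3)o2)[n:7]1>>C[N-:6][N+:7]#[C:1]c1ccc(-c2ccccc2)o1.[N:9]#[N:8]`: these are the two bonds that have to break. As drawn, from left to right, this step is a loss of dinitrogen from a 2-substituted tetrazole to a nitrile imine.

What is the molecule on the left? You have `C[n:6]1[n:9][n:8][c:1](-c2ccc(-c3ccccc3)o2)[n:7]1`, a five-membered ring of four nitrogens and one carbon. Walk round it and you meet N6, N9, N8, C1 and N7, and N7 closes the ring back onto N6. What sits on those atoms? N6 carries a methyl group. C1 carries a furan ring, attached through a carbon next to the furan oxygen, and the other carbon next to that oxygen bears a phenyl group. N7, N8 and N9 carry nothing beyond their ring neighbours, and you will find no hydrogen on any of them.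

Now the right-hand side, where you have two molecules. One is `C[N-:6][N+:7]#[C:1]c1ccc(-c2ccccc2)o1`, an open chain: the methyl group on N6, then N7, then C1 with its furan ring. And the formal charges there? N6 is drawn with a minus charge and N7 with a plus charge. The other molecule is `[N:9]#[N:8]`, dinitrogen, made of N8 and N9, two atoms that were neighbours in the ring. What is new on the product side? No atom has a partner it lacked on the left. The new feature is in the drawn bonds: C1-N7 is a triple bond in the chain, and N9-N8 is a triple bond in dinitrogen.

Electronic energies in the gas phase are used throughout; by reaction energy is meant the difference between the separate, relaxed molecules of the two sides; both levels are run on one set of geometries, from B3LYP-D3(BJ)/def2-SVP. At B3LYP/def2-SVP this step's reaction energy is 20.6 kcal/mol; at B3LYP-D3(BJ)/def2-SVP it is 24.1 kcal/mol, a shift of +3.5 kcal/mol. Among the 274 steps counted for this class, the shift has its median at +3.6 kcal/mol; +2.9 kcal/mol to +4.3 kcal/mol holds eight of ten; this step is among those counted and lies inside that span. For a further step in this class, its reaction energy at B3LYP/def2-SVP plus 3.6 kcal/mol stands for the one at B3LYP-D3(BJ)/def2-SVP; 0.7 kcal/mol is the margin, as far as that span reaches from the median; that margin is on the change of level alone. For this step the rule yields 20.6 kcal/mol plus 3.6 kcal/mol, that is 24.2 kcal/mol; the calculation at B3LYP-D3(BJ)/def2-SVP has 24.1 kcal/mol; the difference, 0.1 kcal/mol, is inside the margin.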